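Student: How does this four-membered ring come open, and what does the opening cost?

Tutor: Let us aim at one thing: where between ring and open chain does the top of the barrier lie, and how high is it? Here is the step as drawn: `COC(OC)[C@H:2]1[N:6]=[C:1](OC)[CH2:7]1>>COC(OC)/[CH:2]=[N:6]\[C:1](OC)=[CH2:7]`.

The step drawn here, read from left to right, is a four-electron ring opening of a 1-azetine.

Read the left side carefully. The reactant is a four-membered ring. Its atoms are C1, N6, C2 and C7. C1 carries a methoxy group and is double-bonded to N6. C2 carries one hydrogen and a dimethoxymethyl group. C7 is a plain methylene carbon, linked to both C1 and C2.

Now the right side. The chain runs from C7 through C1 and N6 to C2, with each carbon keeping its group. C7-C2 breaks. C7-C1 rises to a double bond, N6-C2 rises to a double bond, and C1-N6 drops to a single bond. Nothing forms anew, so everything hangs on that one breaking bond and on the three bonds around it.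

That leaves some open questions. How far has C7-C2 stretched at the top? How far have the other three bonds moved by then? Does either end of the breaking bond take up charge?

Begin with the stretch. The optimised structures have C7-C2 at 1.56 Å at the reactant end of the path and C7-C2 at 2.20 Å at the transition state.

To follow the electrons we need a scale. Bond orders are Wiberg bond orders in the IAO basis and charges are IAO charges, at B3LYP-D3(BJ)/def2-SVP. The saddle point has C7-C2 with a bond order of 0.52 at the transition state, and C7-C2 has covered 51% of the way to its product bond order. Around it stand C7-C1 with a bond order of 1.30, N6-C2 with a bond order of 1.36 and C1-N6 with a bond order of 1.43.

Next, the charges at the two ends of the breaking bond. At the methylene end the calculation has -0.30 e on C7 at the reactant end of the path and -0.38 e on C7 at the transition state. The other end shows 0.01 e on C2 at the reactant end of the path and 0.05 e on C2 at the transition state.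

So where does the top lie, and how does the path get there? The saddle point is central, and along the path the bonds change in one stage.

That brings us to the height, and energies need a convention. Unless something else is named, an energy here is an electronic energy at ωB97M-V/def2-TZVP on geometries from B3LYP-D3(BJ)/def2-SVP in the gas phase, and a barrier is counted from the reactant at its lowest located minimum. The climb to the saddle point comes out as a barrier of 44.8 kcal/mol in electronic energy above the reactant at its lowest located minimum at ωB97M-V/def2-TZVP//B3LYP-D3(BJ)/def2-SVP in the gas phase.

And where does the open chain end up? The step closes with a reaction energy of 13.4 kcal/mol in electronic energy between the separate, relaxed molecules of the two sides at ωB97M-V/def2-TZVP//B3LYP-D3(BJ)/def2-SVP in the gas phase.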